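In `c1ccc([C:5]#[N+:1][CH2-:8])cc1.FC(F)(F)C[C:7]#[CH:3]>>FC(F)(F)C[C:7]1=[CH:3][CH2:8][N:1]=[C:5]1c1ccccc1`, C5-C7 and C8-C3 look like the new bonds, but what else has to be made or broken, and what sits at the reacting atoms?

The step drawn here, read from left to right, is a 1,3-dipolar cycloaddition of a nitrile ylide to an alkyne.

Two bonds form, C5-C7 and C8-C3, and no bond breaks outright in the drawing. The ylide on the left is a chain of three heavy atoms. C5 carries a phenyl ring and is triply bonded to N1, which bears the positive formal charge. N1 is bonded to C8, a methylene end that bears the negative formal charge. The second molecule is a terminal alkyne, with its triple bond between C7 and C3. C3 carries one hydrogen, and C7 carries a methylene group that ends in a trifluoromethyl group. C5-C7 joins the phenyl-bearing end of the ylide to the substituted alkyne carbon, and C8-C3 joins the methylene end to the alkyne carbon with the hydrogen. C7-C3 is a triple bond on the left and a double bond on the right. The link between C5 and N1 is drawn triple on the left and double on the right, and the product carries no formal charges. The product contains a five-membered ring made of C5, C7, C3, C8 and N1.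

The level is B3LYP-D3(BJ)/def2-SVP throughout, and the kind of energy is electronic; every structure stays as optimised in the gas phase; a solvent model changes the energy alone; the zero of every barrier is the separated molecules. This step's barrier stands at 4.2 kcal/mol in the gas phase and at 5.7 kcal/mol in a conductor-like polarizable continuum model of acetonitrile: a change of +1.5 kcal/mol. With 305 steps of this class counted, the same change of medium shifts the barrier by +1.8 kcal/mol in the median, and by +1.1 kcal/mol to +2.6 kcal/mol in eight of ten; this step belongs to those counted and lies within that span. Where a further step of this class comes in, add 1.8 kcal/mol to its barrier in the gas phase to estimate the one in the conductor-like model of acetonitrile; that estimate has a margin of 0.8 kcal/mol, the span's greatest distance from the median; what the margin covers is the shift's spread among the counted steps, not a model's error. Carried out on this step, the rule gives 4.2 kcal/mol plus 1.8 kcal/mol, that is 6.0 kcal/mol; in the conductor-like model of acetonitrile the calculation finds 5.7 kcal/mol, so that 0.3 kcal/mol lies between the two, inside the margin; without the 1.8 kcal/mol of the rule the gap is 1.5 kcal/mol.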